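`Cl/[CH:3]=[CH:5]\[CH:8]=[CH2:2].COC(=O)[C:4](Br)=[CH2:1]`

How much does changing one group on C4 of the dienophile alter the barrier to this ring closure, and what else at the transition state varies with it?

What has to be known first is what all four members share. The diene in each is `[CH2:2]=[CH:8]/[CH:5]=[CH:3]\Cl`, the carbon chain C3, C5, C8, C2 with chlorine on C3. Each dienophile has a double bond between C1 and C4 and carries a methyl ester group on C4. Two new bonds form, C2-C4 and C3-C1, and no bond breaks. C8-C5 rises to a double bond. C2-C8, C5-C3 and C4-C1 drop to single bonds. The reacting atoms form a ring of six atoms at the transition state. C3-C1 joins the chlorine-bearing carbon to the methylene end of the dienophile, and C2-C4 joins the methylene end of the diene to the carbon with the ester group.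

What differs is one group, and it sits on a reacting atom: C4, the carbon that takes up the new bond C2-C4. The four dienophiles are `[CH2:1]=[C:4](Br)C(=O)OC` for the bromo member, `[CH2:1]=[C:4](Cl)C(=O)OC` for the chloro member, `[CH2:1]=[C:4](CO)C(=O)OC` for the hydroxymethyl member and `[CH2:1]=[C:4](F)C(=O)OC` for the fluoro member. As drawn, they fall into two sets. The bromo, chloro and fluoro members hold a halogen atom directly on C4. The hydroxymethyl member holds a carbon there, and the oxygen sits on that carbon.

Does that division into two sets show up in the barriers? The drawings carry no energies. A height has to come from the calculation. For all that comes next, the level is ωB97M-V/def2-TZVP//B3LYP-D3(BJ)/def2-SVP in the gas phase and the energies are given in electronic energy, unless something else is named; a barrier is counted from the separated molecules. Two members can be set side by side straight away: the barrier in electronic energy above the separated molecules at ωB97M-V/def2-TZVP//B3LYP-D3(BJ)/def2-SVP in the gas phase for the bromo member, 23.2 kcal/mol, and that for the chloro member, 23.7 kcal/mol, are about the same. That pair leaves two dienophiles to check. The one with a carbon on C4 stands at a barrier of 23.9 kcal/mol in electronic energy above the separated molecules at ωB97M-V/def2-TZVP//B3LYP-D3(BJ)/def2-SVP in the gas phase for the hydroxymethyl member. The remaining dienophile comes out at a barrier of 24.9 kcal/mol in electronic energy above the separated molecules at ωB97M-V/def2-TZVP//B3LYP-D3(BJ)/def2-SVP in the gas phase for the fluoro member. How wide is the whole spread? The series spans a range of 1.7 kcal/mol between the lowest and the highest value of the barrier in electronic energy above the separated molecules at ωB97M-V/def2-TZVP//B3LYP-D3(BJ)/def2-SVP in the gas phase in the series.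

A barrier is one point on the path, and the two ends of the path need checking too. Does the energy difference between the two sides vary along with those barriers? The calculation puts a reaction energy for the bromo member of -50.2 kcal/mol in electronic energy between the separate, relaxed molecules of the two sides at ωB97M-V/def2-TZVP//B3LYP-D3(BJ)/def2-SVP in the gas phase. Next comes a reaction energy for the chloro member of -49.4 kcal/mol in electronic energy between the separate, relaxed molecules of the two sides at ωB97M-V/def2-TZVP//B3LYP-D3(BJ)/def2-SVP in the gas phase. The dienophile with a carbon on C4 gives a reaction energy for the hydroxymethyl member of -46.4 kcal/mol in electronic energy between the separate, relaxed molecules of the two sides at ωB97M-V/def2-TZVP//B3LYP-D3(BJ)/def2-SVP in the gas phase. The fluorine-bearing dienophile gives a reaction energy for the fluoro member of -48.9 kcal/mol in electronic energy between the separate, relaxed molecules of the two sides at ωB97M-V/def2-TZVP//B3LYP-D3(BJ)/def2-SVP in the gas phase.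

Energies leave the structure of the saddle point open, and that structure needs its own questions. How far has the system travelled from the separated molecules? In the optimised structures, the transition state is early in all four members. For the bond data that come next, the charges are IAO charges and the bond orders are of Wiberg's kind, in the IAO basis, at B3LYP-D3(BJ)/def2-SVP. With two new bonds closing one ring, which of them has come further? At the transition state of the bromo member, C3-C1 is further along than C2-C4: C3-C1 stands at 47% of its change in bond order at the transition state of the bromo member, against the other bond, where C2-C4 stands at 24% of its change in bond order. Put the question to two other members. C3-C1 is further along than C2-C4 at the transition state of the chloro member, and at the transition state of the hydroxymethyl member, C2-C4 is less advanced than C3-C1. What stands at the fluoro member? There, C2-C4 stands at 26% of its change in bond order at the transition state of the fluoro member, and C3-C1 stands at 43% of its change in bond order.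

How wide is the gap at C2-C4, the bond that reaches the carbon with the varying group? In rising order of the length of C2-C4 at the transition state: the fluoro member, 2.43 Å; the chloro member, 2.50 Å, and the bromo member, 2.51 Å, and the hydroxymethyl member, 2.51 Å, about the same.

Then the atoms of the dienophile. What charge stands on C4 itself? In rising order of the charge on C4 at the transition state: the bromo member, -0.13 e; the chloro member, -0.07 e, and the hydroxymethyl member, -0.07 e, about the same; the fluoro member, 0.23 e. And on C1, the other end of that double bond? In rising order of the charge on C1 at the transition state: the fluoro member, -0.29 e; the chloro member, -0.25 e, and the bromo member, -0.24 e, and the hydroxymethyl member, -0.24 e, about the same.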